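The bonds to settle stand in this drawing: `c1(COc2ncc(cc2)[C@H](F)[CH2:3])cc(ccc1)-c1c(cccc1C)C.N#C[CH:2]=[CH2:5]>>c1(c(c(ccc1)C)-c1cc(ccc1)COc1ncc(cc1)[C@@H]([CH2:3][CH2:5][CH:2]C#N)F)C`. One bond forms, C3-C5, and none breaks. C5-C2 becomes single. The step is an addition of a carbon radical to an alkene that bears an acceptor group.

Which groups sit on or next to the reacting atoms? In the substrate, C3 is a methylene carbon with one carbon neighbour, and that neighbour bears a fluorine atom and the pyridine ring. In the acrylonitrile, C5 is the unsubstituted methylene end of the double bond, and C2 carries the cyano group. In the product, C2 is the carbon with the unpaired electron, bonded to the cyano group.

How far apart are C3 and C5 in the transition state, and how far has the double bond stretched there? On the reactant side, the calculation returns a C5-C2 separation of 1.33 Å at the path's reactant end. The optimised saddle-point structure has C3-C5 measuring 2.34 Å in the transition structure and C5-C2 measuring 1.35 Å at the transition state. The product side has C3-C5 at 1.53 Å at the product end and C5-C2 measuring 1.50 Å in the path's last minimum.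

How high is the climb to this structure, and what energy separates the two sides of the step? For the energies, gas-phase electronic energy is meant, measured from the complex of both partners. Behind both energies and geometries stands OrbMol v2, which is a neural network potential. The computation gives a barrier of 5.9 kcal/mol. For the step as a whole, there is a reaction energy that comes to -32.4 kcal/mol from the first minimum to the last. The barrier starts from a single conformer and arrangement of the partners, and a lower one is not ruled out. The potential was trained to match ωB97M-V with def2-TZVPD.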